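`C/[N:9]=[CH:4]/[CH:3]=[C:7](/c1ccc(C#N)cc1)[CH3:8]>>C[NH:9]/[CH:4]=[CH:3]\[C:7](c1ccc(C#N)cc1)=[CH2:8]`

`C/[N:9]=[CH:4]/[CH:3]=[C:7](/c1cccc([N+](=O)[O-])c1)[CH3:8]>>C[NH:9]/[CH:4]=[CH:3]\[C:7](c1cccc([N+](=O)[O-])c1)=[CH2:8]`

Read from left to right, both reactions drawn here are of one class: each is a [1,5] sigmatropic shift of hydrogen from a methyl group, cis to the imine carbon and facing the lone pair of nitrogen, to the nitrogen of a 1-azadiene, giving a dienamine.

Both reactions share one reacting chain of atoms: N9, C4, C3, C7 and C8. In each reactant, N9 carries a methyl group and is double-bonded to C4, C4 is singly bonded to C3, and C3 is double-bonded to C7. C3 and C4 each bear one hydrogen. C7 also carries C8, a methyl carbon that holds the migrating hydrogen H8, and a benzene ring. In both the 4-cyanophenyl member and the 3-nitrophenyl member, the H8-C8 bond breaks and the H8-N9 bond forms. Along the chain, C8-C7 rises to a double bond, C3-C4 rises to a double bond, C7-C3 drops to a single bond and C4-N9 drops to a single bond. The one group that is changed is the substituted phenyl group on C7, an atom of the reacting chain and the direct neighbour of C8. In the 4-cyanophenyl member, a cyano group stands para to the ring carbon bonded to C7; in the 3-nitrophenyl member, a nitro group stands meta to that carbon. Each of these two groups lies further off from the reacting atoms, beyond the ring. Each product is a dienamine: N9 carries the former H8 and its methyl group and is singly bonded to C4, C4 and C3 share a double bond, and C7, still bearing the ring, is double-bonded to the methylene carbon C8.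

Every barrier below is an electronic energy in the gas phase; both members' barriers are counted from the reactant at its lowest located minimum; one set of geometries, from B3LYP-D3(BJ)/def2-SVP, serves both levels; gaps of 1.0 kcal/mol or less are left uncalled. The 4-cyanophenyl member comes to a barrier of 29.2 kcal/mol at M06-2X/def2-TZVP, the 3-nitrophenyl member to one of 26.9 kcal/mol: the 3-nitrophenyl member has the lower barrier, by 2.3 kcal/mol. At ωB97M-V/def2-TZVP, the 4-cyanophenyl member has a barrier of 29.4 kcal/mol and the 3-nitrophenyl member one of 27.4 kcal/mol: the two lie 2.0 kcal/mol apart, and the 3-nitrophenyl member has the lower barrier. Going from M06-2X/def2-TZVP to ωB97M-V/def2-TZVP, the barrier of the 4-cyanophenyl member moves by +0.2 kcal/mol, that of the 3-nitrophenyl member by +0.5 kcal/mol; the gap, the 3-nitrophenyl member's barrier less the 4-cyanophenyl member's, goes from -2.3 kcal/mol to -2.0 kcal/mol: a move of 0.3 kcal/mol. For the 163 pairs counted in this class, which 135 reactions make up, a gap moves by 0.2 kcal/mol in the median where a barrier moves by 0.5 kcal/mol (sizes alone), and by 0.5 kcal/mol or less in eight pairs of ten; the order that is called at M06-2X/def2-TZVP, in 95 pairs, stands at ωB97M-V/def2-TZVP in 90, is turned round in none and is too close to call in 5; this pair is among those counted. When a further pair of the class is taken up, the estimate of the gap at ωB97M-V/def2-TZVP is the gap at M06-2X/def2-TZVP, to within 0.5 kcal/mol in eight cases of ten; against a gap's 0.2 kcal/mol, a barrier's own median move is 0.5 kcal/mol: twice as much or more; what is counted is what the change of level does to a pair's gap, not the error of either level. This pair's own move of the gap, 0.3 kcal/mol, lies within the 0.5 kcal/mol that covers eight cases of ten; the pair's order holds: the 3-nitrophenyl member has the lower barrier at M06-2X/def2-TZVP and at ωB97M-V/def2-TZVP.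

How often such an estimate holds was counted on some computed cases of the class; for further cases it may hold less often.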